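Two bonds have to be made in `C[C:4]#[N+:6][CH2-:5].CO[C:3]#[CH:1]>>CO[C:3]1=[CH:1][CH2:5][N:6]=[C:4]1C`: C4-C3 and C5-C1. As drawn, none has to be broken. As drawn, from left to right, this step is a 1,3-dipolar cycloaddition of a nitrile ylide to an alkyne.

I read it the way I read any scheme on a route plan. In `[CH2-:5][N+:6]#[C:4]C` the carbon C4 carries the methyl group, N6 bears the plus charge and the methylene end C5 bears the minus charge. In `[CH:1]#[C:3]OC` the methoxy group stands on C3, and C1 carries the terminal hydrogen. So C4 has to bond to the carbon with the methoxy group, and C5 to the terminal carbon. C3-C1 and C4-N6 are each drawn triple on the left and double on the right. The product `CO[C:3]1=[CH:1][CH2:5][N:6]=[C:4]1C` has a five-membered ring made of C3, C1, C5, N6 and C4, with the methoxy group on C3 and the methyl group on C4, and it is drawn with no formal charges.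

What do I want to know before planning around this step? How high is the barrier, how much energy comes out, and how much do those answers depend on the level chosen?

The saddle point and the minima on both sides were optimised at B3LYP-D3(BJ)/def2-SVP, and each other level is a single-point energy on those structures. The level is B3LYP-D3(BJ)/def2-SVP in the gas phase, the energies are given in electronic energy and a barrier is counted from the separated molecules, unless something else is named. For the step as drawn, the calculation arrives at a barrier of 4.4 kcal/mol at B3LYP-D3(BJ)/def2-SVP in the gas phase, in electronic energy, above the separated molecules. The other figure a planner asks for is a reaction energy of -103.4 kcal/mol at B3LYP-D3(BJ)/def2-SVP in the gas phase, in electronic energy, between the separate, relaxed molecules of the two sides.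

Now take away the dispersion term and keep the basis set. The structures in hand then give a barrier of 9.2 kcal/mol at B3LYP/def2-SVP//B3LYP-D3(BJ)/def2-SVP in the gas phase, in electronic energy, above the separated molecules. For the two sides of the reaction, this treatment yields a reaction energy of -97.7 kcal/mol at B3LYP/def2-SVP//B3LYP-D3(BJ)/def2-SVP in the gas phase, in electronic energy, between the separate, relaxed molecules of the two sides. At B3LYP-D3(BJ)/def2-SVP, in electronic energy, the D3(BJ) dispersion term lowers the barrier, counted from the separated molecules, by 4.8 kcal/mol.

The remaining level swaps in another functional, with the dispersion term and the basis set kept. On those same structures, the calculation reaches a barrier of 3.4 kcal/mol at PBE0-D3(BJ)/def2-SVP//B3LYP-D3(BJ)/def2-SVP in the gas phase, in electronic energy, above the separated molecules. Its figure for the whole reaction is a reaction energy of -114.0 kcal/mol at PBE0-D3(BJ)/def2-SVP//B3LYP-D3(BJ)/def2-SVP in the gas phase, in electronic energy, between the separate, relaxed molecules of the two sides. Going from B3LYP-D3(BJ)/def2-SVP to PBE0-D3(BJ)/def2-SVP//B3LYP-D3(BJ)/def2-SVP, in electronic energy in the gas phase, moves the barrier, counted from the separated molecules, by 1.0 kcal/mol: the two values count as about the same.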